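`COC(C[S:9]C)OC.C=C[CH2:5][Cl:3]`

Let us start with what stands on the board. S9 carries a methyl group on one side, and on the other a methylene that leads to a carbon bearing two methoxy groups. C5 is a methylene carrying Cl3 and the vinyl group. We write the whole step as `COC(C[S:9]C)OC.C=C[CH2:5][Cl:3]>>C=C[CH2:5][S@+:9](C)CC(OC)OC.[Cl-:3]`. The new bond is S9-C5, and C5-Cl3 breaks. The step drawn here, read from left to right, is a bimolecular alkylation of a sulfide by an alkyl halide to a sulfonium salt. On the right of the arrow, S9 is bonded to three carbons and bears a formal positive charge, and Cl3 stands alone as chloride.

Before we look at any energy, let us walk through what a forecaster reasoned from these structures alone. The forecaster judged S9 to be an ordinary dialkyl sulfide. The nearby acetal should blunt its donor ability slightly. C5 should be an excellent electrophile because the vinyl group would stabilise the developing positive charge. Chloride should be a competent leaving group but no outstanding one. The forecaster reasoned that the transition state should be polar and therefore somewhat stabilised. As for the two sides of the arrow, the forecaster reasoned that two neutral molecules would become two ions. The polar medium should stabilise both ions considerably. With separated ions as the reference, the forecaster expected the reaction to end somewhat uphill.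

Now we turn to the calculation, and we fix our terms: the level is ωB97M-V/def2-TZVP//B3LYP-D3(BJ)/ma-def2-SVP (with p functions on hydrogen) in a conductor-like polarizable continuum model of acetonitrile and the energies are given in electronic energy, unless something else is named; a barrier is counted from the separated molecules; the geometries were optimised in that medium too. For the saddle point of our step, the calculation gives a 17.5 kcal/mol barrier in electronic energy above the separated molecules at ωB97M-V/def2-TZVP//B3LYP-D3(BJ)/ma-def2-SVP (with p functions on hydrogen) in a conductor-like polarizable continuum model of acetonitrile. On the barrier, the blind forecast of 22.0 kcal/mol for the barrier in electronic energy above the separated molecules at ωB97M-V/def2-TZVP//B3LYP-D3(BJ)/ma-def2-SVP (with p functions on hydrogen) in a conductor-like polarizable continuum model of acetonitrile was 4.5 kcal/mol too high.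

That is one number for this saddle point, and we can climb a ladder of energies from it. The first rung is a 17.6 kcal/mol barrier in electronic energy with zero-point energy above the separated molecules at ωB97M-V/def2-TZVP//B3LYP-D3(BJ)/ma-def2-SVP (with p functions on hydrogen) in a conductor-like polarizable continuum model of acetonitrile. The next rung is a 17.9 kcal/mol barrier in enthalpy above the separated molecules at ωB97M-V/def2-TZVP//B3LYP-D3(BJ)/ma-def2-SVP (with p functions on hydrogen) in a conductor-like polarizable continuum model of acetonitrile. Then we reach a 29.1 kcal/mol barrier in free energy (harmonic, 1 atm) above the separated molecules at ωB97M-V/def2-TZVP//B3LYP-D3(BJ)/ma-def2-SVP (with p functions on hydrogen) in a conductor-like polarizable continuum model of acetonitrile.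

The treatment of low modes after Grimme gives each vibration an entropy between that of a harmonic oscillator and that of a free rotor, closer to the rotor the softer the vibration, while zero-point energy and enthalpy stay harmonic. With that treatment we arrive at a 30.2 kcal/mol barrier in free energy (low modes after Grimme, 1 atm) above the separated molecules at ωB97M-V/def2-TZVP//B3LYP-D3(BJ)/ma-def2-SVP (with p functions on hydrogen) in a conductor-like polarizable continuum model of acetonitrile. Now we switch the standard state, and the harmonic route gives a 27.3 kcal/mol barrier in free energy (harmonic, 1 M) above the separated molecules at ωB97M-V/def2-TZVP//B3LYP-D3(BJ)/ma-def2-SVP (with p functions on hydrogen) in a conductor-like polarizable continuum model of acetonitrile. The route through the low modes ends at a 28.3 kcal/mol barrier in free energy (low modes after Grimme, 1 M) above the separated molecules at ωB97M-V/def2-TZVP//B3LYP-D3(BJ)/ma-def2-SVP (with p functions on hydrogen) in a conductor-like polarizable continuum model of acetonitrile.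

Let us go back to the foot of the ladder and keep the geometries as they are, varying only the level. With the saddle point and the minima on both sides kept as optimised at B3LYP-D3(BJ)/ma-def2-SVP (with p functions on hydrogen), the barrier in electronic energy above the separated molecules in a conductor-like polarizable continuum model of acetonitrile comes to 6.4 kcal/mol at B3LYP-D3(BJ)/ma-def2-SVP (with p functions on hydrogen), 18.5 kcal/mol at M06-2X/def2-TZVP, 17.2 kcal/mol at ωB97X-D/def2-TZVP and 17.5 kcal/mol at ωB97M-V/def2-TZVP.

Where does the step lead? We write down a reaction energy in electronic energy between the minima at the two ends of the path at ωB97M-V/def2-TZVP//B3LYP-D3(BJ)/ma-def2-SVP (with p functions on hydrogen) in a conductor-like polarizable continuum model of acetonitrile that comes to -3.9 kcal/mol. The geometry's own level gives a reaction energy in electronic energy between the minima at the two ends of the path at B3LYP-D3(BJ)/ma-def2-SVP (with p functions on hydrogen) in a conductor-like polarizable continuum model of acetonitrile that comes to -7.7 kcal/mol. The two sides taken apart give a reaction energy in electronic energy between the separate, relaxed molecules of the two sides at ωB97M-V/def2-TZVP//B3LYP-D3(BJ)/ma-def2-SVP (with p functions on hydrogen) in a conductor-like polarizable continuum model of acetonitrile that comes to -0.8 kcal/mol. The blind forecast of 5.0 kcal/mol for the reaction energy in electronic energy between the separate, relaxed molecules of the two sides at ωB97M-V/def2-TZVP//B3LYP-D3(BJ)/ma-def2-SVP (with p functions on hydrogen) in a conductor-like polarizable continuum model of acetonitrile was 5.8 kcal/mol too high.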